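`CC(C)/[CH:6]=[S+:5]/[O-:4].Fc1cccc([CH:7]=[CH2:1])c1>>CC(C)[C@@H:6]1[S:5][O:4][C@H:7](c2cccc(F)c2)[CH2:1]1`

`CC(C)/[CH:6]=[S+:5]/[O-:4].c1coc([CH:7]=[CH2:1])c1>>CC(C)[C@@H:6]1[S:5][O:4][C@H:7](c2ccco2)[CH2:1]1`

Taken from left to right as drawn, the one reaction is a 1,3-dipolar cycloaddition of a sulfine (a thiocarbonyl oxide) to an alkene and so is the other.

One group differs between the two reactions: a 3-fluorophenyl ring in the 3-fluorophenyl member, a 2-furyl ring in the 2-furyl member. On the left-hand side of each reaction stand two separate molecules. One is the sulfine, identical in both members: C6 carries an isopropyl group and a hydrogen and is double-bonded to S5, and S5 is bonded to O4, with a formal plus charge on S5 and a formal minus charge on O4. The other is the alkene, in which the methylene end C1 is double-bonded to C7. On the right-hand side of each reaction stands one molecule, built on a five-membered ring that runs C6, S5, O4, C7, C1. Two bonds form: C6-C1 joins the sulfine carbon to the methylene end, and O4-C7 joins the oxygen to the carbon that bears the group. C6-S5 drops to a single bond, and C1-C7 drops to a single bond. The formal charges on S5 and O4 are gone. The group that differs stands directly on C7, an atom whose bonds change: on the left-hand side C7 is a carbon of the double bond, and on the right-hand side it is the ring carbon bonded to O4 and C1. The fluorine stands further off, on a phenyl carbon two bonds from the carbon attached to C7. The 2-furyl ring is attached through the carbon next to its own ring oxygen.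

The same structures, those optimised in the gas phase, are used in both media; one definition serves both members: right-hand side less left-hand side, taken between the separate, relaxed molecules of the two sides; lower means more negative or less positive, and a lower member is named only where the two differ by more than 1.0 kcal/mol; only the medium changes; the reaction energies stay electronic and at B3LYP-D3(BJ)/def2-SVP.

For the reaction energy in the gas phase the calculation returns -43.3 kcal/mol for the 3-fluorophenyl member and -39.5 kcal/mol for the 2-furyl member; the two differ by 3.8 kcal/mol, with the 3-fluorophenyl member the lower.

The 3-fluorophenyl member's reaction energy in a conductor-like polarizable continuum model of acetonitrile amounts to -39.9 kcal/mol, the 2-furyl member's to -36.0 kcal/mol: the 3-fluorophenyl member is lower in reaction energy by 3.9 kcal/mol.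

The difference, the 2-furyl member's reaction energy less the 3-fluorophenyl member's, is itself a reaction energy: that of a formal exchange, the 2-furyl member's reaction run forwards and the 3-fluorophenyl member's run backwards.

Putting the conductor-like model of acetonitrile in place of the gas phase shifts the 3-fluorophenyl member's reaction energy by +3.4 kcal/mol and the 2-furyl member's by +3.5 kcal/mol; the difference between the two changes by 0.1 kcal/mol, from +3.8 kcal/mol to +3.9 kcal/mol.

For 480 pairs from 376 reactions of the class, this change of medium shifts a reaction energy by 3.4 kcal/mol and the difference within a pair by 0.6 kcal/mol, median sizes; in eight pairs out of ten the difference changes by at most 1.1 kcal/mol; for the 374 pairs that can be ranked in the gas phase, the ranking in the conductor-like model of acetonitrile is the same in 338, reversed in none and too close to call in 36; this pair is part of that count.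

If a further pair from the class is to be judged, the difference in the gas phase serves as the estimate in the conductor-like model of acetonitrile, to within 1.1 kcal/mol eight times out of ten; in 338 of the 374 ranked pairs the lower member stays the same; single reaction energies are shifted at least twice as much, 3.4 kcal/mol against 0.6 kcal/mol in the median; the counts compare one setting with the other and give no verdict on the continuum model.

Held against that rule, this pair's difference changes by 0.1 kcal/mol, within the rule's 1.1 kcal/mol; the 3-fluorophenyl member stays the lower member, in the gas phase and in the conductor-like model of acetonitrile.

How often such an estimate holds was counted on some computed cases of the class; for further cases it may hold less often.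

A basis as small as def2-SVP describes oxidised sulfur poorly. The gas-phase reaction energies are better taken from ωB97M-V/def2-TZVP, which on the same geometries gives -36.0 kcal/mol for the 3-fluorophenyl member and -32.8 kcal/mol for the 2-furyl member.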